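Look first at what sits around the reacting atoms. One reactant is `OC[CH:6]=[O:7]`: the carbon C6 is double-bonded to the oxygen O7, carries one hydrogen, and has a hydroxymethyl group as its neighbour. The other reactant is `C[CH2:1][CH3:5]`, where C5 is a terminal carbon, bonded to the middle carbon C1 and to the hydrogen H5, and C1 carries a methyl group on its other side. You see nothing but alkyl groups on C1 and C5.

Which bonds have to change? Compare the reactants with the products `OC[CH:6]1[O:7][CH2:5]1` and `C[CH3:1]`. C1-C5 breaks and C5-H5 breaks. C1-H5 forms, which gives the two-carbon alkane. C6-C5 forms and O7-C5 forms, and a three-membered ring of C5, C6 and O7 closes. C6-O7 drops to a single bond. In short, a methylene unit is taken from one reactant and set onto the carbon-oxygen double bond of the other.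

What would one expect from the structures alone? The forecaster reasoned that several bonds change at once around a single carbon and that no group nearby helps. It reasoned that the bonds to be broken are strong and unpolarised, so the barrier should be very high. The forecaster pictured C5 at the transition state as a partly freed divalent carbon. It expected C5-H5 to be markedly stretched while H5 leans toward C1. It expected C5 to keep a wide distance to C6, because the forecaster thought the ring could not tighten until the old bonds had largely released the carbon. The forecaster concluded that the breaking of C5-H5 would be further along than the forming of C6-C5.

Now the picture at the saddle point itself. How long are the five bonds there? The calculation gives 1.24 Å for C1-H5 and 1.88 Å for C6-C5 and 2.44 Å for O7-C5 and 1.29 Å for C5-H5 and 1.91 Å for C1-C5 at the transition state. On the bond to hydrogen that breaks: the forecast of 1.35 Å for C5-H5 is 0.06 Å longer than the calculated value and counts as a hit. On the new carbon-carbon contact: the forecast of 2.25 Å for C6-C5 is 0.37 Å longer than the calculated value.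

Lengths alone do not tell you what share of its change each bond has made, and for that you need bond orders. A word on what they are: the charges are IAO charges and the bond orders are of Wiberg's kind, in the IAO basis, at B3LYP-D3(BJ)/def2-SVP on the data set's geometries. On the two bonds that break: C5-H5 has made 60% of its change in bond order at the transition state, and C1-C5 has made 50% of its change in bond order. On the two new bonds to carbon and hydrogen: C6-C5 has made 54% of its change in bond order, and C1-H5 has made 49% of its change in bond order. And the ring bond to oxygen? There O7-C5 has made 21% of its change in bond order. Set beside its partner in the ring, at the transition state, O7-C5 is less advanced than C6-C5. On the pair that the forecast compared: the blind forecast that C5-H5 would be further along than C6-C5 at the transition state has the numbers leaning in its favour: they put C5-H5 ahead, though not by enough on every measure for a firm call. For the carbonyl bond the calculation gives a bond order of 1.49 for C6-O7 at the transition state. Where does the saddle point stand between the two sides? By the bond orders, the saddle point is central, and the several forming and breaking bonds have made 47% of their change in bond order on average at the transition state.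

How is the charge spread over the ring atoms in this picture? The calculation gives -0.40 e on C5, 0.22 e on C6 and -0.58 e on O7.

Only now do you ask about energy, and you need the convention for it: what follows is electronic energy at B3LYP-D3/TZVP in the gas phase wherever nothing else is named, with each barrier counted from the separate reactants, each as the data set optimised it on its own. Bond orders and charges are ours, at B3LYP-D3(BJ)/def2-SVP on the geometries of the RGD1 data set; the energies are that set's own, at B3LYP-D3/TZVP; the set assigned the saddle point to this reaction with a trained classifier, and it reports no path followed from it at a DFT level. How high is the barrier? The calculation gives a barrier in electronic energy at B3LYP-D3/TZVP in the gas phase (above the separate reactants, each as the data set optimised it on its own) that comes to 102.2 kcal/mol. On the height: the blind forecast of 95.0 kcal/mol for the barrier in electronic energy at B3LYP-D3/TZVP in the gas phase (above the separate reactants, each as the data set optimised it on its own) lies 7.2 kcal/mol under the calculated value. How do the two sides compare? The calculation gives a reaction energy of 26.2 kcal/mol in electronic energy at B3LYP-D3/TZVP in the gas phase (between the molecules of the two sides, each as the data set optimised it on its own). For the way back, from the oxirane and the alkane, it gives a reverse barrier in electronic energy at B3LYP-D3/TZVP in the gas phase (above the separate products, each as the data set optimised it on its own) that comes to 76.0 kcal/mol.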